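In `C[CH2:8][O:6][NH:5][C:1](N)=O>>C[CH2:8][N@@H+:5]([O-:6])[C:1](N)=O`, C8-N5 has to form and C8-O6 has to break. The steps of one class all share one pattern of changing bonds between the same elements; in this step a carbon-nitrogen bond forms and a carbon-oxygen bond breaks; the members are steps that start from one molecule, taken from two public data sets and computed anew. The sorting looks at the changing bonds and at which of them share an atom, at nothing beyond in the molecule; the members hold up to 10 non-hydrogen atoms. The reactant is ethoxyurea, a urea with an ethoxy group on one of its two nitrogen atoms. Its ethoxy chain runs from a methyl group through the methylene carbon C8 to O6, and O6 is singly bonded to N5. C8 bears two hydrogens and the methyl group beside its bond to O6. N5 carries one hydrogen and is joined to the carbonyl carbon C1, which also bears the carbonyl oxygen and an amino group. All atoms of the reactant are drawn without formal charge. The product is an isomer of the reactant, and its new bond is C8-N5: the ethyl group stands on N5. N5 now has four different substituents, namely C8, O6, C1 and its hydrogen; it bears a formal positive charge and is drawn as a stereocentre. O6, with N5 as its one neighbour, bears a formal negative charge. Measured from the minimum at the reactant end of the path, the two barriers share one level, B3LYP-D3(BJ)/def2-SVP, which also gave geometries and harmonic frequencies; the gas counts as ideal, 1 atm, 298.15 K; in this class one molecule passes through the saddle point. A Gibbs free energy of activation adds to the electronic barrier the changes in zero-point energy, thermal enthalpy and, times minus the temperature, entropy. This step's barrier is 74.2 kcal/mol in electronic energy and 72.7 kcal/mol in free energy: a correction of -1.5 kcal/mol. Among 111 steps of this class the correction runs from -2.4 kcal/mol to -0.5 kcal/mol in four cases of five, with -1.6 kcal/mol as its median; the step told here lies inside that range. To estimate a further step of this class, take 1.6 kcal/mol off its electronic barrier and expect to be within 1.1 kcal/mol, as for at least four in five counted steps. Tried on this step: 74.2 kcal/mol with 1.6 kcal/mol taken off comes to 72.6 kcal/mol; the calculation gives 72.7 kcal/mol: 0.1 kcal/mol off, inside the margin.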